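`c1cc([C:7]([CH:10]=[C:8]=[O:5])=[O:1])ccn1.C[C:4]#[CH:3]>>C[c:4]1[c:8](=[O:5])[cH:10][c:7](-c2ccncc2)[o:1][cH:3]1`

`COC[C:7](=[O:1])[CH:10]=[C:8]=[O:5].C[C:4]#[CH:3]>>COC[c:7]1[o:1][cH:3][c:4](C)[c:8](=[O:5])[cH:10]1`

The pair shown is made of two reactions of a single class: from left to right as drawn, a [4+2] cycloaddition of an alpha-oxoketene with an alkyne to a 4H-pyran-4-one each time.

The single change between the two structures lies on the alpha-oxoketene: the 4-pyridyl member carries a 4-pyridyl group at C7, and the methoxymethyl member carries a methoxymethyl group at that atom. On the left-hand side of each reaction stand two molecules, the alpha-oxoketene and propyne. In the alpha-oxoketene, C7 is a carbonyl carbon bonded to O1 and C10, and C10 is joined to the ketene carbon C8, which bears O5. In propyne, C3 is the terminal carbon and C4 the carbon with the methyl group. On the right-hand side of each reaction stands one molecule, with a six-membered ring that holds one oxygen. Two bonds are new there: O1-C3 forms and C8-C4 forms. O1-C7 drops to a single bond, C10-C8 drops to a single bond, and C7-C10 rises to a double bond. C3-C4, a triple bond on the left-hand side, is a double bond on the right-hand side. The changed group stands on C7 on both sides, directly on an atom whose bonds change. C7 holds neither new bond itself; it is bonded to O1, one end of O1-C3.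

The four numbers rest on the structures optimised in the gas phase; neither the kind of energy nor the level changes: each number is an electronic reaction energy at B3LYP-D3(BJ)/def2-SVP; lower means more negative or less positive, and a lower member is named only where the two differ by more than 1.0 kcal/mol; right-hand side less left-hand side, taken between the separate, relaxed molecules of the two sides: that is either member's reaction energy. The 4-pyridyl member's reaction energy in the gas phase amounts to -63.1 kcal/mol, the methoxymethyl member's to -58.6 kcal/mol; the two differ by 4.5 kcal/mol, with the 4-pyridyl member the lower. In a conductor-like polarizable continuum model of toluene, -62.4 kcal/mol is computed as the reaction energy of the 4-pyridyl member, -57.8 kcal/mol as that of the methoxymethyl member; the difference comes to 4.6 kcal/mol, and the lower value belongs to the 4-pyridyl member. Run the methoxymethyl member's reaction forwards and the 4-pyridyl member's backwards, on paper: the energy of that exchange is the methoxymethyl member's reaction energy less the 4-pyridyl member's. The step from the gas phase to the conductor-like model of toluene changes the reaction energy of the 4-pyridyl member by +0.7 kcal/mol and that of the methoxymethyl member by +0.8 kcal/mol; with its sign, the difference is +4.5 kcal/mol before and +4.6 kcal/mol after the change, 0.1 kcal/mol apart. The count for this class covers 333 pairs built from 229 reactions: the median shift of a reaction energy is 0.6 kcal/mol in size, the median change of a difference 0.2 kcal/mol; eight in ten differences change by 0.5 kcal/mol or less; for the 217 pairs that can be ranked in the gas phase, the ranking in the conductor-like model of toluene is the same in 207, reversed in none and too close to call in 10; this pair is part of that count. Looking ahead to the next pair of this class, estimate the difference in the conductor-like model of toluene by the one in the gas phase; eight times out of ten the two lie within 0.5 kcal/mol; of the 217 ranked pairs the ranking survives in 207; for a single reaction energy the median shift is 0.6 kcal/mol, two times the difference's 0.2 kcal/mol or more; agreement between the two settings is counted; the accuracy of the continuum model is a separate matter. Held against that rule, this pair's difference changes by 0.1 kcal/mol, within the rule's 0.5 kcal/mol; in the gas phase as in the conductor-like model of toluene, the lower reaction energy belongs to the 4-pyridyl member.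

How often such an estimate holds was counted on some computed cases of the class; for further cases it may hold less often.

B3LYP-D3(BJ)/def2-SVP puts the gas-phase reaction energies too low: on the same geometries ωB97M-V/def2-TZVP gives -56.1 kcal/mol for the 4-pyridyl member and -53.5 kcal/mol for the methoxymethyl member.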